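The forecaster had the drawn structures, the list of changing bonds, the level and the medium, and it had no number of the calculation. What do those structures settle, and what do they leave open? The step as drawn is `C[C@]1(C=O)C[C@:3]2(C)[N:4]=[CH:1][C@H:7]1[N:2]=[N:9]2>>C[C@]1(C=O)C[C:3](C)=[N:4][CH:1]=[CH:7]1.[N:2]#[N:9]`. As drawn, from left to right, this step is a retro-Diels-Alder loss of dinitrogen from the bicyclic adduct of an azine and an alkene.

Read off the drawing, C3-N9 and N2-C7 are the two bonds that break, and N9 and N2 leave as dinitrogen. C3-N4 rises to a double bond, C7-C1 rises to a double bond, and C1-N4 drops to a single bond. C3 carries a methyl group and is bonded to N4. C7 is a methine joined to C1 and to the quaternary carbon that bears the aldehyde group, and no bond to that carbon changes. The drawing says nothing on how high the barrier is, how long the two breaking bonds are at the transition state, or where on the path that state lies.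

The forecaster reasoned that the new triple bond and the conjugation gained in the product ring would supply a large driving force. Such a step should have an early transition state that resembles the reactant, with both breaking bonds only modestly stretched. The forecaster expected a barrier below that of a carbon-carbon case, with dinitrogen leaving and the azo bridge weakly bound. The forecaster argued that positive character developing at C3 would spread onto N4, but that is probably mistaken: in this cage the lone pair of N4 is poorly aligned with the breaking bond, and the imine π bond would pass such a charge to C1. C7 was thought to have less ability to stabilise charge, and the forecaster concluded that C3-N9 should be the more advanced of the two and that N2-C7 should trail it.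

How high, then, is the climb? What follows is electronic energy at ωB97M-V/def2-TZVP on geometries from B3LYP-D3(BJ)/def2-SVP in the gas phase wherever nothing else is named, with each barrier counted from the reactant at its lowest located minimum. On the geometries optimised at B3LYP-D3(BJ)/def2-SVP, the saddle point's and those of the minima on both sides, the barrier in electronic energy above the reactant at its lowest located minimum in the gas phase comes to 6.9 kcal/mol at B3LYP-D3(BJ)/def2-SVP, 6.7 kcal/mol at B3LYP-D3(BJ)/6-31G(d), 9.3 kcal/mol at PBE0-D3(BJ)/def2-TZVP, 10.3 kcal/mol at ωB97X-D/def2-TZVP and 10.2 kcal/mol at ωB97M-V/def2-TZVP. The blind forecast of 22.0 kcal/mol for the barrier in electronic energy above the reactant at its lowest located minimum at ωB97M-V/def2-TZVP//B3LYP-D3(BJ)/def2-SVP in the gas phase came out 11.8 kcal/mol too high.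

What does the whole step deliver? For the two sides the calculation has a reaction energy in electronic energy between the separate, relaxed molecules of the two sides at ωB97M-V/def2-TZVP//B3LYP-D3(BJ)/def2-SVP in the gas phase that comes to -37.2 kcal/mol.

Is there one saddle point on the way, or must more be looked for? The optimised transition state has a single imaginary frequency of 493i cm-1, and the path has a single stage.

What happens to the bond at C3? The optimised structures have C3-N9 at 1.52 Å at the reactant end of the path and then C3-N9 at 1.79 Å at the transition state. The forecast of 2.15 Å for C3-N9 came out 0.36 Å too long.

And on the side of C7? The same two structures have N2-C7 at 1.51 Å at the reactant end of the path and then N2-C7 at 1.84 Å at the transition state. The forecast of 1.95 Å for N2-C7 came out 0.11 Å too long, which counts as a hit.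

Lengths are one measure, and bond orders are another. Charges are IAO charges and bond orders are Wiberg bond orders in the IAO basis, at B3LYP-D3(BJ)/def2-SVP. The saddle point has a C3-N9 bond order of 0.58 at the transition state and an N2-C7 bond order of 0.57. Among the others, the same structure has an N9-N2 bond order of 2.32, a C3-N4 bond order of 1.23 and a C7-C1 bond order of 1.24.

How far along its path does that put the step? C3-N9 has made 37% of its change in bond order, and N2-C7 has made 39% of its change in bond order. On average the two breaking bonds stand at 38% of their change in bond order. The blind forecast that the transition state would be early holds: the saddle point is early.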